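`N#CC[N:1]=[N+:6]=[N-:3].C[C:9](C)=[CH2:5]>>C[C:9]1(C)[N:1](CC#N)[N:6]=[N:3][CH2:5]1`

`N#CC[N:1]=[N+:6]=[N-:3].CS(=O)(=O)[C:9](C)=[CH2:5]>>CS(=O)(=O)[C@:9]1(C)[N:1](CC#N)[N:6]=[N:3][CH2:5]1`

Taken from left to right as drawn, the one reaction is a 1,3-dipolar cycloaddition of an azide to an alkene and so is the other.

In the methyl member and the methylsulfonyl member alike, the left-hand side holds the same azide: a chain of three nitrogen atoms, N1, N6 and N3, with a cyanomethyl group on N1, a positive formal charge on N6 and a negative one on N3. Beside it stands an alkene with a methylene end at C5; the other end of its double bond is C9, which bears one methyl group in both members. The right-hand side of each reaction is a single molecule, a five-membered ring of N1, N6, N3, C5 and C9, with no formal charges. It has two bonds that the left-hand side lacks: N1-C9 and N3-C5. N1-N6 drops to a single bond, and C9-C5 drops to a single bond. The one group that is changed is the second substituent on C9: a methyl group in the methyl member, a methylsulfonyl group in the methylsulfonyl member. On the left-hand side this group sits on C9 itself, an atom whose bonds change; on the right-hand side it sits on that same atom, now a ring carbon bonded to N1 and C5.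

Two reaction energies within 1.0 kcal/mol of each other are too close to call; otherwise the more negative one is named as the lower; the same structures, optimised at B3LYP-D3(BJ)/def2-SVP, are used for both kinds of energy, and the harmonic frequencies come from that level; one definition serves both members: right-hand side less left-hand side, taken between the separate, relaxed molecules of the two sides; neither the level nor the medium changes: each number is a reaction energy at B3LYP-D3(BJ)/def2-SVP in the gas phase; the conditions behind a free energy are an ideal gas at 1 atm for each molecule, and 298.15 K; two molecules end as one in both reactions: translation and rotation are given up for vibration, a loss of entropy that the free energy counts and the electronic energy does not.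

In electronic energy the methyl member shows a reaction energy of -30.1 kcal/mol, the methylsulfonyl member one of -35.2 kcal/mol; the two differ by 5.1 kcal/mol, with the methylsulfonyl member the lower.

The methyl member has a reaction energy of -12.3 kcal/mol in free energy, the methylsulfonyl member one of -16.8 kcal/mol; the difference comes to 4.5 kcal/mol, and the lower value belongs to the methylsulfonyl member.

The difference, the methylsulfonyl member's reaction energy less the methyl member's, is what a formal exchange would cost or give: the methylsulfonyl member's reaction forwards together with the methyl member's backwards.

As the kind of energy changes, the methyl member's reaction energy shifts by +17.8 kcal/mol, the methylsulfonyl member's by +18.4 kcal/mol; the difference was -5.1 kcal/mol and becomes -4.5 kcal/mol: a change of 0.6 kcal/mol.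

The count for this class covers 490 pairs built from 505 reactions: this change of the kind of energy shifts a reaction energy by 17.6 kcal/mol and the difference within a pair by 0.4 kcal/mol, median sizes; in eight pairs out of ten the difference changes by at most 0.7 kcal/mol; a lower member is named in electronic energy in 350 pairs; in free energy that member stays lower in 320, gives way in 1, and the call is too close in 29; this pair is part of that count.

For a pair of the class that was not counted, no correction is applied: the difference in electronic energy is taken over in free energy, and eight times out of ten that misses by 0.7 kcal/mol or less; the lower member stays the lower in 320 of 350 pairs that can be ranked; the 0.4 kcal/mol of a difference compares with 17.6 kcal/mol for a reaction energy on its own: at least double; what is measured is the change of the kind of energy, not the error of the harmonic treatment.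

Carried over unchanged, this pair's difference would be off by 0.6 kcal/mol, within the 0.7 kcal/mol allowed; in electronic energy as in free energy, the lower reaction energy belongs to the methylsulfonyl member.

How often such an estimate holds was counted on some computed cases of the class; for further cases it may hold less often.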